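How high is the barrier when this iron complex hands a hydride to the ketone? Take the step as drawn: `CC(C)[C:6](CC[C@@H]1CC(=O)C[C@@H]2C(C)(C)[C@H](O)CC[C@@]12C)=[O:8].[FeH2:7]<-1<-2(<-[P:2](C)(C)CC[NH:9]2CC[P:5]1(C)C)<-[C-]#[O+]>>CC(C)[C@H:6](CC[C@@H]1CC(=O)C[C@@H]2C(C)(C)[C@H](O)CC[C@@]12C)[O-:8].[FeH+:7]<-1<-2(<-[NH:9](CC[P:2]1(C)C)CC[P:5]2(C)C)<-[C-]#[O+]`. What happens here is the shift of a hydride from a pincer complex of iron to a carbonyl group, as far as the ion pair. As drawn, C6-H7a forms while Fe7-H7a breaks. The neural network potential OrbMol v2 yielded both energies and geometries. All three points were computed with paired spins, as a singlet. Now read the metal off the drawing. In the starting complex Fe7 bears carbon monoxide and an amine pincer with two dimethylphosphino arms. Fe7 also carries the hydrides H7b and H7a, and N9, the amine nitrogen of the pincer, carries H9. The partner is a ketone: C6 bears O8, an isopropyl group and a chain of two methylene groups that leads to a pair of fused six-membered rings. Those rings carry a second ketone, a hydroxyl group, a carbon with two methyl groups and a methyl group at the ring fusion. At the start the two molecules make up a single complex.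

The forecaster had the structures, the type of step, the method and a remark on the start, and no number. The forecaster took H7a to be quite hydridic, pushed by the other hydride on iron and by the electron-rich phosphine arms, whose small substituents also left the way to the metal open. It judged C6 a weak electrophile, an aliphatic ketone carbon flanked by a branched isopropyl group and a long chain, and it charged some cost for that hindrance, while the ring ketone stayed out of the step. The key help, it reasoned, came from H9, which was to hydrogen-bond to O8 as that oxygen gained charge, steadying both the saddle point and the product in an outer-sphere, bifunctional transfer. The forecaster judged that separating charge with nothing around the ions cost energy, yet it expected the alkoxide to stay held by H9 beside the cationic, unsaturated iron, and it reasoned that this strong attraction limited the climb to a modestly uphill step. From that uphill step it expected a somewhat late saddle point, lying not far from a shallow product basin. It pictured the iron-hydride bond clearly stretched and the new bond from C6 to H7a well advanced, though still far from its final length.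

Now for the calculation. OrbMol v2 aims to copy ωB97M-V/def2-TZVPD, and a small network taught at that level on similar steps corrected the electronic energies. Electronic energies contain no zero-point energy, while a hydrogen moves in this step. Counting starts at the first minimum, in gas-phase electronic energy. The step has to pass an 8.3 kcal/mol barrier. A single conformer and arrangement of the partners was followed, and a lower one may exist. The step ends 5.2 kcal/mol above its start. On the barrier the forecaster offered 13.0 kcal/mol, which is 4.7 kcal/mol too high. On end minus start the forecaster named 6.0 kcal/mol, which is 0.8 kcal/mol too high.

Turn next to the atoms in the transfer. At the transition state C6-H7a reads 1.61 Å, and the guess for C6-H7a at the saddle point, 1.60 Å, lay 0.01 Å too short. Fe7-H7a is 1.67 Å at the transition state, and the forecast of 1.72 Å for Fe7-H7a in the transition structure came out 0.05 Å too long. O8···H9 is 1.72 Å at the saddle point, and N9-H9 is 1.04 Å in the transition state. O8-C6 is 1.26 Å at the saddle point. Around the metal, at the transition state Fe7-N9 stands at 2.06 Å, and Fe7-P2 is 2.19 Å in the transition state. Fe7-P5 reads 2.18 Å in the transition state, and Fe7-H7b is 1.53 Å in the transition structure.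

The drawing ends with an alkoxide at O8 and an iron cation holding H7b, carbon monoxide and the pincer. At the end H9 is still on N9 and holds O8, and the two ions lie together as a pair. At the end H7a still bridges to Fe7, though the drawing shows no bond. Bond lengths at the start and the end are left out, as too few were checked.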